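`CC(C)O[C:1]1=[C:6](Cl)[C:2](=[O:3])[C:5](=[O:9])[N:10]1C>>CC(C)O/[C:1]([C:6](Cl)=[C:2]=[O:3])=[N:10]\C.[C-:5]#[O+:9]`

`C[N:10]1[C:5](=[O:9])[C:2](=O)[C:6](Cl)=[C:1]1c1c(F)c(F)c(F)c(F)c1F>>C/[N:10]=[C:1](\c1c(F)c(F)c(F)c(F)c1F)[C:6](Cl)=[C:2]=O.[C-:5]#[O+:9]`

Each of the two reactions drawn here, read from left to right, is a loss of carbon monoxide from a pyrrole-2,3-dione to an imidoylketene.

The isopropoxy member and the pentafluorophenyl member share one ring and one way of taking it apart. The ring has five atoms, four carbons and one nitrogen, and the nitrogen carries a methyl group. Walk round it from the nitrogen, N10: C5 is a carbonyl carbon bearing O9, C2 is a second carbonyl carbon right beside it, C6 carries a chlorine and is double-bonded to C1, and C1 is bonded back to N10.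

As drawn, no bond forms anywhere. N10-C5 breaks, and C5-C2 breaks too. C5 leaves with O9 as carbon monoxide, one of the two products, and C5-O9 rises to a triple bond. The ring is now open, and the bonds left behind shift: N10-C1 rises to a double bond, C6-C1 drops to a single bond, and C2-C6 rises to a double bond. C2 keeps its oxygen, which gives a ketene. The other product is this open chain: the ketene, with the chlorine still on C6, joined to an imine whose nitrogen keeps its methyl group.

The one group that differs sits on C1: an isopropoxy group, attached through its oxygen, in the isopropoxy member, and a pentafluorophenyl ring, attached through a ring carbon, in the pentafluorophenyl member. C1 lies on neither of the two breaking bonds. It is the next atom along from N10, and the group stays on it in the product.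

All barriers here are electronic energies from one level, B3LYP-D3(BJ)/def2-SVP; no lower barrier is named where the two lie within 1.0 kcal/mol; both media are asked on one set of geometries, optimised in the gas phase; both members' barriers are counted from the reactant at its lowest located minimum.

In the gas phase the calculation gives 50.2 kcal/mol for the isopropoxy member and 48.2 kcal/mol for the pentafluorophenyl member: the pentafluorophenyl member has the lower one, by 2.0 kcal/mol.

In a conductor-like polarizable continuum model of toluene, the isopropoxy member has a barrier of 53.6 kcal/mol and the pentafluorophenyl member one of 50.9 kcal/mol; the pentafluorophenyl member's is the lower by 2.7 kcal/mol.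

Going from the gas phase to the conductor-like model of toluene, the barrier of the isopropoxy member moves by +3.4 kcal/mol, that of the pentafluorophenyl member by +2.7 kcal/mol: the gap (the pentafluorophenyl member's barrier less the isopropoxy member's) goes from -2.0 kcal/mol to -2.7 kcal/mol and so moves by 0.7 kcal/mol.

Taking the counted pairs of the class together, 202 pairs of 139 reactions, the same change of medium moves a barrier by 2.7 kcal/mol in the median and a pair's gap by 0.4 kcal/mol, sizes without sign; eight of ten gaps move by 0.9 kcal/mol or less; among the 139 pairs with a called gap in the gas phase the order is the same in the conductor-like model of toluene for 134, the other way round for none and too close to call for 5; the count holds this pair too.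

If a further pair of this class is in question, the estimate of the gap in the conductor-like model of toluene is the gap in the gas phase, to within 0.9 kcal/mol in eight cases of ten; against a gap's 0.4 kcal/mol, a barrier's own median move is 2.7 kcal/mol: twice as much or more; these numbers are on the change of medium alone, not on how true the continuum model is.

Here the gap moves by 0.7 kcal/mol and so lies within the 0.9 kcal/mol that eight of ten keep; the pair's order holds: the pentafluorophenyl member has the lower barrier in the gas phase and in the conductor-like model of toluene.

How often such an estimate holds was counted on some computed cases of the class; for further cases it may hold less often.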